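Four atoms make up the ring in which the bonds change at the transition state of `N/[C:5]([C:4](=O)O)=[CH:6]/[O:3]O>>O=[C:4](O)[O:3]O.N[C:5]#[CH:6]`: O3, C4, C5 and C6. Read it the way you read any scheme. The starting material has a carbon-carbon double bond between C5 and C6. C5 carries the amino group and C4, the carbon of the carboxylic acid group. C6 carries a hydrogen and the peroxide oxygen O3. Comparing the two sides of the drawing, C4-O3 is a new bond, C4-C5 breaks and C6-O3 breaks. The C5-C6 link, drawn double on the left, is drawn triple on the right. C4 ends up carrying the peroxide unit, and the amino group stays on C5.

The saddle point and the minima on both sides were optimised at B3LYP-D3(BJ)/def2-SVP. The other two levels, B3LYP/def2-SVP and ωB97M-V/def2-TZVP, are single points on those geometries. Two questions are open for anyone planning around this step. How high is the barrier to this exchange of partners? And for this saddle point, what does a change of level do to that number? What follows is electronic energy at B3LYP-D3(BJ)/def2-SVP in the gas phase wherever nothing else is named, with each barrier counted from the minimum at the reactant end of the path.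

Start with the level that keeps the basis set of the geometry's own level. In electronic energy in the gas phase, the change from B3LYP-D3(BJ)/def2-SVP to B3LYP/def2-SVP//B3LYP-D3(BJ)/def2-SVP moves the barrier, counted from the minimum at the reactant end of the path, by 0.0 kcal/mol, which counts as about the same. The next level differs in both its functional and its basis set. In electronic energy in the gas phase, the change from B3LYP-D3(BJ)/def2-SVP to ωB97M-V/def2-TZVP//B3LYP-D3(BJ)/def2-SVP lowers the barrier, counted from the minimum at the reactant end of the path, by 1.6 kcal/mol.

Now the barriers themselves, in the same order of levels, starting from the geometry's own. With the saddle point and the minima on both sides kept as optimised at B3LYP-D3(BJ)/def2-SVP, the barrier in electronic energy above the minimum at the reactant end of the path in the gas phase comes to 82.3 kcal/mol at B3LYP-D3(BJ)/def2-SVP, 82.3 kcal/mol at B3LYP/def2-SVP and 80.7 kcal/mol at ωB97M-V/def2-TZVP.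

One more number belongs to this step at each of the three levels: the energy between one end of the path and the other. First in the order stands a 28.3 kcal/mol reaction energy in electronic energy between the minima at the two ends of the path at B3LYP-D3(BJ)/def2-SVP in the gas phase. Next comes a 26.1 kcal/mol reaction energy in electronic energy between the minima at the two ends of the path at B3LYP/def2-SVP//B3LYP-D3(BJ)/def2-SVP in the gas phase. Last comes a 24.9 kcal/mol reaction energy in electronic energy between the minima at the two ends of the path at ωB97M-V/def2-TZVP//B3LYP-D3(BJ)/def2-SVP in the gas phase.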